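`N#CC[N:8]=[N+:6]=[N-:4].[CH:9]#[CH:5]`

Question: which bonds have to be made and broken between N8, N4, C9 and C5 in `N#CC[N:8]=[N+:6]=[N-:4].[CH:9]#[CH:5]>>N#CC[n:8]1[n:6][n:4][cH:5][cH:9]1`, and what barrier does the calculation give for this step?

The step drawn here, read from left to right, is a 1,3-dipolar cycloaddition of an azide to an alkyne.

The bonds to be made are two, N8-C9 and N4-C5, each new bond joining a nitrogen of the azide to a carbon of the alkyne. No bond has to be broken outright: every atom keeps the neighbours it has in the reactants. The bond C9-C5, triple in the alkyne, drops to a double bond.

The azide partner is azidoacetonitrile, `N#CC[N:8]=[N+:6]=[N-:4]`, with a chain of three nitrogens, N8, N6 and N4, in which N6 carries a formal positive charge and N4 a formal negative charge. N8 is the inner end of the chain: it bears a methylene carbon, and that carbon bears the cyano group. N4 is the outer end and bears nothing beyond N6. The carbon-nitrogen triple bond of the cyano group takes no part in the bond changes drawn. The alkyne partner is ethyne, `[CH:9]#[CH:5]`: C9 and C5 each bear one hydrogen and nothing else, so the two carbons are alike as drawn, and which of them meets N8 is a matter of labels alone.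

The product, `N#CC[n:8]1[cH:9][cH:5][n:4][n:6]1`, holds a new five-membered ring of N8, N6, N4, C5 and C9, made of three nitrogens and two carbons. It carries no formal charge, N8 keeps its methylene carbon with the cyano group, and C5 and C9 each keep their hydrogen.

The geometries come from B3LYP-D3(BJ)/def2-SVP; the barriers, electronic energies in the gas phase, count from the separated molecules. This step's barrier reads 12.8 kcal/mol at B3LYP-D3(BJ)/def2-SVP and 16.2 kcal/mol at B3LYP-D3(BJ)/def2-TZVP, a move by +3.4 kcal/mol. Of its class 125 steps are computed alike: for them that move has a median of +3.6 kcal/mol, and eight of ten lie between +3.0 kcal/mol and +4.8 kcal/mol: this step lies inside that span. In eight of ten or more of these steps the class's median, added to the barrier at B3LYP-D3(BJ)/def2-SVP, gave the barrier at B3LYP-D3(BJ)/def2-TZVP to within 1.2 kcal/mol: on a next step of the class computed alike allow for that much. On this step itself 12.8 kcal/mol with the median added gives 16.4 kcal/mol, 0.2 kcal/mol from the 16.2 kcal/mol at B3LYP-D3(BJ)/def2-TZVP: within that allowance.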